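What sits on the reacting atoms? The labelled drawing has to answer that: `O=[N+]([O-])c1ccc(-c2ccc[c:7](-[c:3]3[n:1][o:6][c:9](=O)[o:5]3)c2)cc1>>O=[C:9]=[O:6].O=[N+]([O-])c1ccc(-c2ccc[c:7]([N:1]=[C:3]=[O:5])c2)cc1`. C3 carries an aryl ring through C7 and stands between N1 and O5 in a five-membered ring. The other two ring atoms are O6 and C9, and C9 also holds a carbonyl oxygen outside the ring. The aryl ring of C7 bears a nitrophenyl group, meta to C7, and the nitro group stands on that second aryl ring.

What has to change? C7-N1 forms, while C7-C3, N1-O6 and C9-O5 break. C3-O5 rises to a double bond, and O6-C9 rises to a double bond. So the aryl group passes from C3 to N1, C9 and O6 leave with the carbonyl oxygen, and N1, C3 and O5 stay on the aryl ring. The step drawn here, read from left to right, is a loss of carbon dioxide from a dioxazolone to an isocyanate (the Lossen type).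

The saddle point and the minima on both sides were optimised at B3LYP-D3(BJ)/def2-SVP, and each other level here is a single point on those geometries. Two things now have to be known: how high is the barrier, and how much of that number is tied to the level?

Barriers are counted from the reactant at its lowest located minimum; unless something else is named they are given in electronic energy, in the gas phase, at B3LYP-D3(BJ)/def2-SVP. For the saddle point of this step, the calculation finds a 42.3 kcal/mol barrier in electronic energy above the reactant at its lowest located minimum at B3LYP-D3(BJ)/def2-SVP in the gas phase. The step as a whole carries a -41.5 kcal/mol reaction energy in electronic energy between the separate, relaxed molecules of the two sides at B3LYP-D3(BJ)/def2-SVP in the gas phase.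

What does a different basis set give on these structures? The saddle point now stands at a 41.4 kcal/mol barrier in electronic energy above the reactant at its lowest located minimum at B3LYP-D3(BJ)/6-31G(d)//B3LYP-D3(BJ)/def2-SVP in the gas phase. For the two sides there is a -36.4 kcal/mol reaction energy in electronic energy between the separate, relaxed molecules of the two sides at B3LYP-D3(BJ)/6-31G(d)//B3LYP-D3(BJ)/def2-SVP in the gas phase. Set against B3LYP-D3(BJ)/def2-SVP, B3LYP-D3(BJ)/6-31G(d)//B3LYP-D3(BJ)/def2-SVP moves the barrier, counted from the reactant at its lowest located minimum, by 0.9 kcal/mol, which counts as about the same, both in electronic energy in the gas phase.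

What happens when the functional and the basis set both differ? Two levels can answer that. Single points on the same structures place the saddle point at a 47.0 kcal/mol barrier in electronic energy above the reactant at its lowest located minimum at M06-2X/6-311+G(d,p)//B3LYP-D3(BJ)/def2-SVP in the gas phase. The two sides stand at a -42.1 kcal/mol reaction energy in electronic energy between the separate, relaxed molecules of the two sides at M06-2X/6-311+G(d,p)//B3LYP-D3(BJ)/def2-SVP in the gas phase. Set against B3LYP-D3(BJ)/def2-SVP, M06-2X/6-311+G(d,p)//B3LYP-D3(BJ)/def2-SVP raises the barrier, counted from the reactant at its lowest located minimum, by 4.7 kcal/mol, both in electronic energy in the gas phase.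

One level remains to be checked. On the same structures the computed saddle point lies at a 43.1 kcal/mol barrier in electronic energy above the reactant at its lowest located minimum at ωB97X-D/6-311+G(d,p)//B3LYP-D3(BJ)/def2-SVP in the gas phase. For the two sides it yields a -44.7 kcal/mol reaction energy in electronic energy between the separate, relaxed molecules of the two sides at ωB97X-D/6-311+G(d,p)//B3LYP-D3(BJ)/def2-SVP in the gas phase. Set against B3LYP-D3(BJ)/def2-SVP, ωB97X-D/6-311+G(d,p)//B3LYP-D3(BJ)/def2-SVP moves the barrier, counted from the reactant at its lowest located minimum, by 0.8 kcal/mol, which counts as about the same, both in electronic energy in the gas phase.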